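Question: given `CC[C:2](CC)([CH2:3]C)[S@@:9](C)=[O:6]>>CC[C:2](CC)=[CH:3]C.C[S:9][OH:6]`, what happens at H3-O6, H3-C3 and C2-S9, and what does the calculation give for this step and its class?

As drawn, from left to right, this step is a sulfoxide syn elimination.

Answer: H3-O6 has to be made, and H3-C3 and C2-S9 have to be broken. H3 passes from C3 to O6. In the same step, C3-C2 rises to a double bond.

The left side holds one molecule, the sulfoxide `CC[C:2](CC)([CH2:3]C)[S@@:9](C)=[O:6]`. Its sulfur, S9, carries a methyl group, O6 and C2, and it is drawn as a stereocentre. C2 carries S9, two ethyl groups and C3. C3 is the methylene carbon of a third ethyl group, with a methyl group, H3 and one further hydrogen on it.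

The right side holds two molecules. The alkene `C[CH:3]=[C:2](CC)CC` has two ethyl groups on C2, and a methyl group and one hydrogen on C3. The other molecule, `C[S:9][OH:6]`, is a sulfenic acid: S9 bears the methyl group and O6, and O6 bears the former H3. The sulfur-oxygen bond, drawn double on the left, is drawn single on the right.

By reaction energy is meant the difference between the separate, relaxed molecules of the two sides; one set of geometries, optimised at B3LYP-D3(BJ)/def2-SVP, serves both levels; electronic energies in the gas phase are used throughout.

For this step the calculation gives a reaction energy of 10.1 kcal/mol at B3LYP-D3(BJ)/def2-SVP and of 13.4 kcal/mol at B3LYP-D3(BJ)/def2-TZVP: the reaction energy shifts by +3.3 kcal/mol.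

Among the 121 steps counted for this class, shifts run from +2.9 kcal/mol to +6.1 kcal/mol in eight cases of ten, with a median of +4.7 kcal/mol; this step, one of those counted, lies inside that span.

For a further step of this class, its reaction energy at B3LYP-D3(BJ)/def2-SVP plus 4.7 kcal/mol stands for the one at B3LYP-D3(BJ)/def2-TZVP, usually to within 1.8 kcal/mol, as far as that span reaches from the median; it is the shift's spread that the margin measures: how near either level comes to the true value is another matter.

Applied to this step, the rule turns 10.1 kcal/mol into 14.8 kcal/mol (plus 4.7 kcal/mol), against 13.4 kcal/mol at B3LYP-D3(BJ)/def2-TZVP, a gap of 1.4 kcal/mol, inside the margin; without the median shift the two values lie 3.3 kcal/mol apart.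

How often such an estimate holds was counted on some computed cases of the class; for further cases it may hold less often.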